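The question is how high the barrier of the step `F[B:2](F)[CH2:1]/[CH:6]=[CH:9]/Br>>F[B:2](F)[C@@H:9](Br)[CH:6]=[CH2:1]` is at three levels of theory, and how far the number differs between them.

In the reactant `F[B:2](F)[CH2:1]/[CH:6]=[CH:9]/Br`, boron B2 carries two fluorine atoms and is bonded to C1, a methylene carbon. C1 is joined to C6, and C6 is joined by a double bond to C9. C9 carries the bromine atom and one hydrogen, so the reacting atoms form a chain of three carbons with boron at one end and bromine at the other. In the product `F[B:2](F)[C@@H:9](Br)[CH:6]=[CH2:1]`, boron sits on C9, the carbon that holds the bromine, and C1 has become the methylene end of a terminal double bond. C9 now bears four different groups: boron, bromine, hydrogen and C6. Reading the two drawings side by side, B2-C9 forms and B2-C1 breaks. C1-C6 rises to a double bond and C6-C9 drops to a single bond. The step drawn here, read from left to right, is a 1,3-borotropic shift of an allylboron compound.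

The saddle point and the minima on both sides were optimised at B3LYP-D3(BJ)/def2-SVP. The other two levels, B3LYP/6-31G(d) and ωB97X-D/def2-TZVP, are single points on those structures. Three questions are open. How high does the saddle point lie above the reactant? How far does the number differ at each single-point level? Where does the product lie relative to the reactant?

For all that comes now, unless the sentence names something else, read every energy as electronic energy at B3LYP-D3(BJ)/def2-SVP in the gas phase and every barrier as measured from the reactant at its lowest located minimum.

The shifts come next, one level at a time, each counted from the level of the geometry. Going from B3LYP-D3(BJ)/def2-SVP to B3LYP/6-31G(d)//B3LYP-D3(BJ)/def2-SVP, in electronic energy in the gas phase, raises the barrier, counted from the reactant at its lowest located minimum, by 2.0 kcal/mol. For the second single-point level, going from B3LYP-D3(BJ)/def2-SVP to ωB97X-D/def2-TZVP//B3LYP-D3(BJ)/def2-SVP, in electronic energy in the gas phase, moves the barrier, counted from the reactant at its lowest located minimum, by 0.6 kcal/mol: the two values count as about the same.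

Now the barriers themselves, in the same order. One set of structures, the saddle point and the minima on both sides as optimised at B3LYP-D3(BJ)/def2-SVP, gives a barrier in electronic energy above the reactant at its lowest located minimum in the gas phase of 34.9 kcal/mol at B3LYP-D3(BJ)/def2-SVP, 36.9 kcal/mol at B3LYP/6-31G(d) and 35.5 kcal/mol at ωB97X-D/def2-TZVP.

The last open question concerns the two ends of the step. The calculation assigns it a reaction energy of -0.1 kcal/mol in electronic energy between the reactant and the product, each at its lowest located minimum at B3LYP-D3(BJ)/def2-SVP in the gas phase. The first single-point level gives a reaction energy of 0.5 kcal/mol in electronic energy between the reactant and the product, each at its lowest located minimum at B3LYP/6-31G(d)//B3LYP-D3(BJ)/def2-SVP in the gas phase. The second gives a reaction energy of 1.8 kcal/mol in electronic energy between the reactant and the product, each at its lowest located minimum at ωB97X-D/def2-TZVP//B3LYP-D3(BJ)/def2-SVP in the gas phase.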